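`COc1ccc([C:4]2=[CH:7][C@H:8](C)[S:1](=O)(=O)[CH2:3]2)cc1`

On C4 of the reactant sits a para-methoxyphenyl group; C4 also carries the ring methylene C3 and a double bond to C7. C7 bears one hydrogen. C8, the next ring atom, bears a methyl group and one hydrogen, and it is the one stereogenic centre as drawn. C3 carries two hydrogens. Between C3 and C8 stands the sulfur S1 with its two oxo oxygens. The whole molecule is `COc1ccc([C:4]2=[CH:7][C@H:8](C)[S:1](=O)(=O)[CH2:3]2)cc1`. Its ring is five-membered, made of four carbons and one sulfur: a cyclic sulfone with one carbon-carbon double bond in the ring.

The reaction as drawn is `COc1ccc([C:4]2=[CH:7][C@H:8](C)[S:1](=O)(=O)[CH2:3]2)cc1>>COc1ccc([C:4](/[CH:7]=[CH:8]/C)=[CH2:3])cc1.O=[S:1]=O`. The sulfur leaves the ring and takes both of its oxygens with it: C8-S1 breaks and C3-S1 breaks. The four carbons stay connected as a chain, and their double bonds shift: C8-C7 rises to a double bond, C4-C3 rises to a double bond, and C7-C4 drops to a single bond. Two products result, sulfur dioxide, `O=S=O`, and the open-chain diene `C=C(/C=C/C)c1ccc(OC)cc1`.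

Each group can be traced into the diene. C3 becomes a terminal methylene carbon with its two hydrogens. C4 keeps the para-methoxyphenyl group and is the inner carbon of that methylene double bond. C7 keeps its hydrogen. C8 keeps its hydrogen and its methyl group, which now ends the chain. As drawn, C4 and the methyl group stand trans across the second double bond. The stereogenic centre at C8 is gone from the product, and the drawn trans double bond takes its place as the stereochemical feature of the diene.

This reaction's class has a card, which rests on 36 reactions of our own computing; each is, as drawn, a cheletropic loss of sulfur dioxide from a 3-sulfolene to a diene, and has a path that joins its two ends; all of them are computed here along the path that forms the new stereogenic double bond in the (E) form, start from a 3-sulfolene with groups at position 2 or 5 and at position 3 or 4, and vary in the group on a double-bond carbon of 3-sulfolene, with a fixed methyl group on the saturated ring carbon on the far side of the double bond. Energies are electronic energies at ωB97M-V/def2-TZVP//B3LYP-D3(BJ)/def2-SVP in the gas phase; a barrier counts from the minimum at the reactant end of the path. Eight of ten barriers of the card lie between 31.3 kcal/mol and 33.3 kcal/mol; the median is 32.4 kcal/mol. With each member left out in turn, the median of the others misses its barrier by 0.7 kcal/mol on the mean and comes within two kcal/mol for 97% of them. For this reaction the estimate, the median of the other members, is 32.4 kcal/mol. Its calculated barrier is 32.5 kcal/mol. That lies inside the span of the card's middle eight tenths. The estimate missed by 0.1 kcal/mol, too low; that is smaller than the card's mean error of 0.7 kcal/mol. At the saddle point, C8-S1: between 2.42 Å and 2.48 Å in eight of ten of the card's reactions, 2.45 Å by the card's estimate, 2.48 Å in the calculation; C3-S1: between 2.10 Å and 2.20 Å in eight of ten of the card's reactions, 2.14 Å by the card's estimate, 2.07 Å in the calculation. As judged by how far its bonds have changed, the saddle point is central.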